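Note to self, for when I come back to this one. Start at the reactant end of the path, where every bond still stands as drawn on the left of `C[B:5](C)[C:6](C)(C)[C:8](c1ccncc1)=[O:7]>>C[B:5](C)[O:7][C:8](c1ccncc1)=[C:6](C)C`. Walk through the left side atom by atom. B5 is a three-coordinate boron: it carries two methyl groups, and its third bond goes to C6. C6 is a quaternary carbon, with two methyl groups of its own plus B5 and C8. C8 is the carbonyl carbon, double-bonded to O7, and its remaining bond goes to a pyridine ring, at the ring position opposite the nitrogen. The chain B5, C6, C8, O7 runs through four atoms, with B5 and O7 at its two ends.

The step drawn here, read from left to right, is a 1,3-shift of boron from carbon to oxygen in an alpha-boryl ketone.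

Now the right side. B5 is bonded to O7, C6 is joined to C8 by a double bond and keeps its two methyl groups, and C8 still carries the pyridine ring. Reading the two sides against each other: B5-O7 forms and B5-C6 breaks, so boron keeps its two methyl groups and swaps one neighbour for another. In the drawing, C6-C8 rises to a double bond and C8-O7 drops to a single bond.

Conventions for these notes come next. What follows is electronic energy at B3LYP-D3(BJ)/def2-SVP in the gas phase, with each barrier counted from the minimum at the reactant end of the path, wherever nothing else is named. By bond order is meant the Wiberg bond order in the IAO basis, by charge the IAO charge.

With B5 between C6 and O7 in view, the point at 25% of the stretch of the path in which the bonds change has an electronic energy at B3LYP-D3(BJ)/def2-SVP in the gas phase of 6.8 kcal/mol above the minimum at the reactant end of the path, with 1.61 Å for B5-O7 (bond order 0.66), 1.82 Å for B5-C6 (0.61).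

Where does the transition state lie? The transition state is reached at 29% of the stretch of the path in which the bonds change. Judged by how far the bond changes have come at the transition state, 44% on average (under 40% early, over 60% late), the transition state is central; the per cent of the stretch says where it lies on the way, which is another measure.

How high is it? The climb comes out as a barrier of 6.9 kcal/mol at B3LYP-D3(BJ)/def2-SVP in the gas phase, in electronic energy, above the minimum at the reactant end of the path. Beside it stands a barrier of 6.1 kcal/mol at ωB97M-V/def2-TZVP//B3LYP-D3(BJ)/def2-SVP in the gas phase, in electronic energy, above the minimum at the reactant end of the path.

What do B5-O7 and B5-C6 look like beyond the transition state? The point at 75% of the stretch of the path in which the bonds change has an electronic energy at B3LYP-D3(BJ)/def2-SVP in the gas phase of 9.4 kcal/mol below the minimum at the reactant end of the path, with 1.41 Å for B5-O7 (bond order 1.05), 2.71 Å for B5-C6 (0.04). At 75% of that stretch the path is not yet at its end: the energy there lies 17.0 kcal/mol above the minimum at the product end of the path. The calculation gives a reaction energy of -26.4 kcal/mol at B3LYP-D3(BJ)/def2-SVP in the gas phase, in electronic energy, between the minima at the two ends of the path.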